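In `CC#[C:3][O:7]C.O=[C:4]=[O:1]>>CC#[C:3][O:1][C:4](=O)[O:7]C`, with C4-O7 and O1-C3 to be made and O7-C3 to be broken, what barrier does the calculation give for this step, and where does that barrier stand among the steps of its class?

A class here gathers steps in which the same bonds change; in this step two carbon-oxygen bonds form, a carbon-oxygen bond breaks and a carbon-oxygen double bond becomes a single bond; its fellow members are steps that start from two molecules, from a public data set, recomputed here. Membership goes by the changing bonds and by which of them share an atom, not by what else the molecules bear; the largest member has 10 non-hydrogen atoms.

The first reactant is methoxypropyne, a chain of three carbons with a carbon-carbon triple bond. C3 stands at one end of that triple bond and carries O7, and O7 carries a methyl group. The carbon at the other end of the triple bond carries a methyl group of its own. The second reactant is carbon dioxide, whose central atom C4 has two double bonds, one to O1 and one to an oxygen atom that bears no label. O7 has to leave C3 and attach to C4, while O1 takes its place on C3. C4-O1 drops to a single bond. At the saddle point C3, O7, C4 and O1 form a ring of four atoms. In the product, methyl propynyl carbonate, C3 bears O1 in place of O7, and C4 bears O1, O7 and a doubly bonded oxygen atom.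

On geometries from B3LYP-D3(BJ)/def2-SVP throughout: electronic energies in the gas phase, with barriers from the separated molecules. From B3LYP/def2-SVP to B3LYP-D3(BJ)/def2-SVP this step's barrier goes from 73.3 kcal/mol to 69.8 kcal/mol: by -3.5 kcal/mol. Its class, 102 steps computed alike, has a median of -4.5 kcal/mol for that change, with eight of ten from -6.0 kcal/mol to -3.7 kcal/mol: this step lies over the upper end of that span. For a next step computed alike expect the barrier at B3LYP-D3(BJ)/def2-SVP within 1.5 kcal/mol of its barrier at B3LYP/def2-SVP plus the class's median: the sum lay that near in eight of ten or more of the steps counted. On this step itself the barrier at B3LYP/def2-SVP lies 3.5 kcal/mol from the one at B3LYP-D3(BJ)/def2-SVP; the median added brings it to 68.8 kcal/mol, 1.0 kcal/mol away: within the allowance; the allowance is the longer of the span's two sides from the median, so a step beyond the end nearer the median can still lie within the allowance. The 102 steps counted include this step.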